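`O=[C:6]=[CH:5]F.CC(C)[CH:7]=[O:4]>>CC(C)[C@H:7]1[C@H:5](F)[C:6](=O)[O:4]1`

`CC(C)[CH:5]=[C:6]=O.CC(C)[CH:7]=[O:4]>>CC(C)[C@@H:5]1[C:6](=O)[O:4][C@H:7]1C(C)C`

The pair shown is made of two reactions of a single class: from left to right as drawn, a [2+2] cycloaddition of a ketene with a carbonyl compound to a beta-lactone each time.

Read the two schemes side by side and one thing differs: the fluoro member has a fluoro group on C5, and the isopropyl member has an isopropyl group there. On the left-hand side of each scheme stand two molecules. One is the ketene, in which C5 is double-bonded to C6. The other is an aldehyde, the same in both members, with C7 double-bonded to O4 and an isopropyl group on C7. On the right-hand side of each stands one molecule, a beta-lactone, built on a four-membered ring of three carbons and one oxygen. Two bonds form, C5-C7 and C6-O4, and these close the ring. C5-C6 drops to a single bond, and C7-O4 drops to a single bond. The changed group sits directly on C5, an atom whose bonds change, on both sides of the scheme. On the left, C5 is the end carbon of the ketene. On the right, C5 is the ring carbon between C6 and C7. The changed group therefore stands next to the isopropyl group on C7 in each beta-lactone.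

At neither level is a structure relaxed again: reactants and products stand as optimised at B3LYP-D3(BJ)/def2-SVP; a difference of 1.0 kcal/mol or less is too close to call; above that, the lower reaction energy is the more negative or less positive one; gas phase and electronic energy are common to the four reaction energies; either member's reaction energy is a difference between the separate, relaxed molecules of the two sides: right-hand side less left-hand side.

At B3LYP-D3(BJ)/def2-SVP the reaction energy of the fluoro member is -44.5 kcal/mol and that of the isopropyl member -35.5 kcal/mol, so that the fluoro member lies 9.0 kcal/mol lower.

At B3LYP-D3(BJ)/def2-TZVP, -39.1 kcal/mol is computed as the reaction energy of the fluoro member, -29.0 kcal/mol as that of the isopropyl member: the fluoro member is lower in reaction energy by 10.1 kcal/mol.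

Run the isopropyl member's reaction forwards and the fluoro member's backwards, on paper: the energy of that exchange is the isopropyl member's reaction energy less the fluoro member's.

Between B3LYP-D3(BJ)/def2-SVP and B3LYP-D3(BJ)/def2-TZVP the shifts in reaction energy are +5.4 kcal/mol for the fluoro member, +6.5 kcal/mol for the isopropyl member; that takes the difference from +9.0 kcal/mol to +10.1 kcal/mol: a change of 1.1 kcal/mol.

The count for this class covers 461 pairs built from 357 reactions: a reaction energy shifts by 6.2 kcal/mol in the median, a difference by 0.4 kcal/mol (sizes only); eight in ten differences change by 1.1 kcal/mol at most; of 393 pairs with a lower member at B3LYP-D3(BJ)/def2-SVP, that member is still the lower at B3LYP-D3(BJ)/def2-TZVP in 382, the other one in none, and the call is too close in 11; this pair is part of that count.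

If a further pair from the class is to be judged, take the difference as it stands at B3LYP-D3(BJ)/def2-SVP and use that value at B3LYP-D3(BJ)/def2-TZVP: eight pairs out of ten stay within 1.1 kcal/mol; in 382 of the 393 ranked pairs the lower member stays the same; the 0.4 kcal/mol of a difference compares with 6.2 kcal/mol for a reaction energy on its own: at least double; whether either level is right in itself, these counts do not say.

Held against that rule, this pair's difference changes by 1.1 kcal/mol, within the rule's 1.1 kcal/mol; and the fluoro member keeps the lower reaction energy from B3LYP-D3(BJ)/def2-SVP to B3LYP-D3(BJ)/def2-TZVP.

How often such an estimate holds was counted on some computed cases of the class; for further cases it may hold less often.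

With the geometries unchanged, a better level, ωB97M-V/def2-TZVP, gives reaction energies of -45.8 kcal/mol for the fluoro member and -36.2 kcal/mol for the isopropyl member.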